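The reaction `c1c2c(c(c[c:4]1[Cl:6])CC)oc(n2)N1CCN(CC1)C.[O-:1][c:7]1ccc(F)cc1>>Fc1cc[c:7]([O:1][c:4]2cc(c3c(nc(N4CCN(CC4)C)o3)c2)CC)cc1.[Cl-:6]` asks for one new bond and the loss of another: C4-O1 forms and C4-Cl6 breaks. What happens here is an attack of an anionic nucleophile at an aromatic carbon that carries a halogen. C4, which bears Cl6, is a carbon of the six-membered carbocycle of the substrate. That carbocycle also bears an ethyl group and is fused to a five-membered ring holding one oxygen and one nitrogen; this ring carries a piperazine ring with a methyl group on one nitrogen. In the 4-fluorophenoxide, O1 is bonded to C7 and bears the formal negative charge. In the products, O1 joins C4 to C7, and Cl6 stands alone as the chloride ion with that charge.

How high is the saddle point of this step? Is that height one number or several?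

A height needs a convention: numbers mean gas-phase electronic energy, measured from the isolated molecules, unless noted. The source of both energies and geometries is a neural network potential named OrbMol v2. The calculation gives the step a barrier that comes to 14.5 kcal/mol above the separated molecules, in electronic energy. The path started from one initial conformer.

The same saddle point carries other figures as well, and the kind of energy comes next. The treatment of low modes after Grimme places the entropy of each vibration between that of a harmonic oscillator and that of a free rotor, closer to the rotor the softer the vibration, while zero-point energy and enthalpy stay harmonic. The barrier from the isolated molecules grows by 14.1 kcal/mol as free energy (1 atm, 298 K, low modes after Grimme) replaces electronic energy. The step then shows a barrier that comes to 28.6 kcal/mol above the separate molecules, in free energy.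

From where is the barrier counted? Two partners offer two zeros: the molecules apart, and the two held together in a minimum of their own. The electronic barrier is 15.0 kcal/mol higher from the two partners' complex than from the separate molecules. Counted that way, the same saddle point has a barrier that comes to 29.5 kcal/mol above the partners' complex, in electronic energy. Beside it stands a barrier that comes to 29.2 kcal/mol above the two partners' complex, in free energy.

Where does the step lead? This step has a reaction energy of -19.1 kcal/mol from the first minimum to the last, with the products still together as one complex (a count from the complex of the reactants, not from the isolated molecules), in electronic energy. The potential aims to copy ωB97M-V/def2-TZVPD. To match DFT on steps of this kind, the energy of the saddle point was lowered by three tenths of a kcal/mol.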